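`FC(F)(F)[C:3]#[N+:1][O-:6].O=C1C=C(F)C(=O)[CH:4]=[CH:2]1`

Two bonds have to be made in this step: C3-C4 forms and O6-C2 forms. Nothing is broken outright. In the drawn structures the triple bond C3-N1 drops to a double bond, and the ring double bond C4-C2 drops to a single bond.

The partners are `FC(F)(F)[C:3]#[N+:1][O-:6]`, in which C3 carries the trifluoromethyl group and N1 links C3 to the terminal oxygen O6, and `O=C1C=C(F)C(=O)[CH:4]=[CH:2]1`, a six-membered ring with two carbonyl groups and two carbon-carbon double bonds. One of these double bonds carries fluorine; the other, C4-C2, carries only hydrogen, and it is the one that reacts. C4 lies next to the carbonyl group that also adjoins the fluorinated carbon, C2 next to the other carbonyl group. The product `O=C1C=C(F)C(=O)[C@H:4]2[C:3](C(F)(F)F)=[N:1][O:6][C@@H:2]12` holds a new five-membered ring fused to the six-membered one along C4-C2. At the saddle point the reacting atoms form a ring of five atoms.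

The saddle point and the minima on both sides were optimised at B3LYP-D3(BJ)/def2-SVP in the gas phase; every other level enters as a single point on those geometries. How high is the barrier at the geometry's own level? What does each of the other levels give for it? By how much does each differ from the geometry's own level?

As to the convention, barriers are counted from the separated molecules; unless something else is named they are given in electronic energy, in the gas phase, at B3LYP-D3(BJ)/def2-SVP. For the approach of the two molecules the optimisation level returns a barrier of 5.9 kcal/mol in electronic energy above the separated molecules at B3LYP-D3(BJ)/def2-SVP in the gas phase. With the other basis set under the same functional the calculation gives a barrier of 4.4 kcal/mol in electronic energy above the separated molecules at B3LYP-D3(BJ)/6-31G(d)//B3LYP-D3(BJ)/def2-SVP in the gas phase. Next in the series stands a barrier of 6.0 kcal/mol in electronic energy above the separated molecules at PBE0-D3(BJ)/def2-SVP//B3LYP-D3(BJ)/def2-SVP in the gas phase. The first of the two remaining levels yields a barrier of 13.8 kcal/mol in electronic energy above the separated molecules at M06-2X/def2-TZVP//B3LYP-D3(BJ)/def2-SVP in the gas phase. The second of them yields a barrier of 13.3 kcal/mol in electronic energy above the separated molecules at ωB97X-D/def2-TZVP//B3LYP-D3(BJ)/def2-SVP in the gas phase.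

The reaction energies form a separate set. The ring closure has, at the level of the geometries, a reaction energy in electronic energy between the separate, relaxed molecules of the two sides at B3LYP-D3(BJ)/def2-SVP in the gas phase that comes to -37.5 kcal/mol. The second level computes a reaction energy in electronic energy between the separate, relaxed molecules of the two sides at B3LYP-D3(BJ)/6-31G(d)//B3LYP-D3(BJ)/def2-SVP in the gas phase that comes to -40.9 kcal/mol. Then comes a reaction energy in electronic energy between the separate, relaxed molecules of the two sides at PBE0-D3(BJ)/def2-SVP//B3LYP-D3(BJ)/def2-SVP in the gas phase that comes to -44.1 kcal/mol. The fourth level has a reaction energy in electronic energy between the separate, relaxed molecules of the two sides at M06-2X/def2-TZVP//B3LYP-D3(BJ)/def2-SVP in the gas phase that comes to -41.1 kcal/mol. The fifth has a reaction energy in electronic energy between the separate, relaxed molecules of the two sides at ωB97X-D/def2-TZVP//B3LYP-D3(BJ)/def2-SVP in the gas phase that comes to -39.6 kcal/mol.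

There remain the differences in the barrier, taken in the same order of levels. Going from B3LYP-D3(BJ)/def2-SVP to B3LYP-D3(BJ)/6-31G(d)//B3LYP-D3(BJ)/def2-SVP, in electronic energy in the gas phase, lowers the barrier, counted from the separated molecules, by 1.5 kcal/mol. Going from B3LYP-D3(BJ)/def2-SVP to PBE0-D3(BJ)/def2-SVP//B3LYP-D3(BJ)/def2-SVP, in electronic energy in the gas phase, moves the barrier, counted from the separated molecules, by 0.1 kcal/mol, which counts as about the same. Going from B3LYP-D3(BJ)/def2-SVP to M06-2X/def2-TZVP//B3LYP-D3(BJ)/def2-SVP, in electronic energy in the gas phase, raises the barrier, counted from the separated molecules, by 7.9 kcal/mol. Going from B3LYP-D3(BJ)/def2-SVP to ωB97X-D/def2-TZVP//B3LYP-D3(BJ)/def2-SVP, in electronic energy in the gas phase, raises the barrier, counted from the separated molecules, by 7.4 kcal/mol.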